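Notes on one pair. The formyl member: `CC(C)/[CH:8]=[S+:1]/[O-:3].C[C:2](C)=[CH:9]C=O>>CC(C)[C@@H:8]1[S:1][O:3][C:2](C)(C)[C@H:9]1C=O`. The trifluoromethyl member: `CC(C)/[CH:8]=[S+:1]/[O-:3].C[C:2](C)=[CH:9]C(F)(F)F>>CC(C)[C@H:8]1[S:1][O:3][C:2](C)(C)[C@@H:9]1C(F)(F)F`. The pair shown is made of two reactions of a single class: from left to right as drawn, a 1,3-dipolar cycloaddition of a sulfine (a thiocarbonyl oxide) to an alkene each time.

Same sulfine in the formyl member and the trifluoromethyl member: an isopropyl group on C8, a double bond C8-S1, a formal plus charge on S1 and a formal minus charge on O3. The left-hand side of each also holds an alkene, with a double bond C9-C2, two methyl groups on C2 and one hydrogen on C9. So each left-hand side is two separate molecules. Each right-hand side is one neutral molecule, a five-membered ring running C8, S1, O3, C2, C9 and back to C8. Two bonds form: C8-C9 and O3-C2. C8-S1 drops to a single bond, C9-C2 drops to a single bond, and the formal charges on S1 and O3 are gone. The one changed group is a formyl group in the formyl member and a trifluoromethyl group in the trifluoromethyl member. On the left-hand side it stands directly on C9, an alkene carbon. On the right-hand side it stands directly on C9, now a ring carbon bonded to C8 and C2. That puts it on the atom with the new bond to C8, next to C2, the atom with the new bond to O3. The group itself lies outside the ring.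

Reaction energies are ranked with their signs, the more negative being the lower, and not ranked at 1.0 kcal/mol or less apart; the structures of reactants and products were optimised once, at B3LYP-D3(BJ)/def2-SVP, and both levels use them; for both members the reaction energy is taken between the separate, relaxed molecules of the two sides, right-hand side less left-hand side; gas phase and electronic energy are common to the four reaction energies. For the reaction energy at B3LYP-D3(BJ)/def2-SVP the calculation returns -41.7 kcal/mol for the formyl member and -48.3 kcal/mol for the trifluoromethyl member; the two differ by 6.6 kcal/mol, with the trifluoromethyl member the lower. At ωB97M-V/def2-TZVP, -35.7 kcal/mol is computed as the reaction energy of the formyl member, -38.9 kcal/mol as that of the trifluoromethyl member, so that the trifluoromethyl member lies 3.2 kcal/mol lower. The difference, the trifluoromethyl member's reaction energy less the formyl member's, is what a formal exchange would cost or give: the trifluoromethyl member's reaction forwards together with the formyl member's backwards. From B3LYP-D3(BJ)/def2-SVP to ωB97M-V/def2-TZVP, +6.0 kcal/mol is the shift of the formyl member's reaction energy and +9.4 kcal/mol that of the trifluoromethyl member's: the difference goes from -6.6 kcal/mol to -3.2 kcal/mol, a change of 3.4 kcal/mol. Within the class (480 counted pairs from 376 reactions), one reaction energy shifts by 8.2 kcal/mol and a pair's difference by 0.8 kcal/mol (median sizes); in eight pairs out of ten the difference changes by 1.7 kcal/mol at most; ranking is possible at B3LYP-D3(BJ)/def2-SVP for 374 pairs: at ωB97M-V/def2-TZVP the ranking comes out the same in 318, opposite in 3, too close to call in 53; this pair is part of that count. For a pair of the class that was not counted, the difference at ωB97M-V/def2-TZVP can be put equal to the one at B3LYP-D3(BJ)/def2-SVP, a rule that is off by 1.7 kcal/mol or less eight times out of ten; the ranking is kept in 318 of 374 ranked pairs; the 0.8 kcal/mol of a difference compares with 8.2 kcal/mol for a reaction energy on its own: at least double; the accuracy of either level is not what these counts test. In this pair the difference changes by 3.4 kcal/mol, outside the rule's 1.7 kcal/mol; at B3LYP-D3(BJ)/def2-SVP as at ωB97M-V/def2-TZVP, the lower reaction energy belongs to the trifluoromethyl member.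

How often such an estimate holds was counted on some computed cases of the class; for further cases it may hold less often.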